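Student: How high is the barrier for this cycloaddition, and how far does the number depend on the level at which it is evaluated?

Tutor: Let us start from what the drawings show. The diene `Br[C:7]([CH:3]=[CH2:9])=[CH2:2]` has four carbons in a row, C2, C7, C3 and C9. A bromine atom sits on the inner carbon C7, while both ends, C2 and C9, are plain methylene groups. Its partner `COC(=O)[C:4](Cl)=[CH2:6]` has one double bond, C6-C4. C4 bears a chlorine atom and the methyl ester group, and C6 is again a methylene end. In the product `COC(=O)[C@@:4]1(Cl)[CH2:2][C:7](Br)=[CH:3][CH2:9][CH2:6]1` two bonds are new. C9-C6 forms, and C2-C4 forms. C9-C3, C7-C2 and C6-C4 each drop to a single bond, and C3-C7 rises to a double bond. The chlorine-bearing carbon C4 thus ends up next to C2, one methylene away from the bromine-bearing C7. At the saddle point the reacting atoms form a ring of six atoms, with the diene s-cis and the approach endo.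

Now to energies, and here a convention is needed: barriers are counted from the separated molecules; unless something else is named they are given in electronic energy, in the gas phase, at B3LYP-D3(BJ)/def2-SVP. The saddle point and the minima on both sides were optimised at B3LYP-D3(BJ)/def2-SVP; every other level is a single point on those structures. What does each change of level do to the barrier of this step, and by how much?

Take the shifts one level at a time. With the same functional name, going from B3LYP-D3(BJ)/def2-SVP to B3LYP/6-31G(d)//B3LYP-D3(BJ)/def2-SVP, in electronic energy in the gas phase, raises the barrier, counted from the separated molecules, by 11.1 kcal/mol (this shift includes the effect of dropping the dispersion correction). Keeping that second basis set, going from B3LYP-D3(BJ)/def2-SVP to M06-2X/6-31G(d)//B3LYP-D3(BJ)/def2-SVP, in electronic energy in the gas phase, raises the barrier, counted from the separated molecules, by 3.3 kcal/mol. For the remaining level, going from B3LYP-D3(BJ)/def2-SVP to ωB97M-V/def2-TZVP//B3LYP-D3(BJ)/def2-SVP, in electronic energy in the gas phase, raises the barrier, counted from the separated molecules, by 7.6 kcal/mol.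

How high, then, is the barrier itself at each level? In the calculation, the barrier in electronic energy above the separated molecules in the gas phase, always with the saddle point and the minima on both sides as optimised at B3LYP-D3(BJ)/def2-SVP, comes to 9.5 kcal/mol at B3LYP-D3(BJ)/def2-SVP, 20.6 kcal/mol at B3LYP/6-31G(d), 12.8 kcal/mol at M06-2X/6-31G(d) and 17.2 kcal/mol at ωB97M-V/def2-TZVP.

What about the energy of the whole step, from the two molecules to the cyclohexene? At the level of the geometries the calculation gives a reaction energy of -50.5 kcal/mol in electronic energy between the separate, relaxed molecules of the two sides at B3LYP-D3(BJ)/def2-SVP in the gas phase. The next level yields a reaction energy of -41.3 kcal/mol in electronic energy between the separate, relaxed molecules of the two sides at B3LYP/6-31G(d)//B3LYP-D3(BJ)/def2-SVP in the gas phase. The third has a reaction energy of -55.2 kcal/mol in electronic energy between the separate, relaxed molecules of the two sides at M06-2X/6-31G(d)//B3LYP-D3(BJ)/def2-SVP in the gas phase. The fourth comes to a reaction energy of -50.5 kcal/mol in electronic energy between the separate, relaxed molecules of the two sides at ωB97M-V/def2-TZVP//B3LYP-D3(BJ)/def2-SVP in the gas phase.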